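`CC(C)(C)[C@H:1]([O:8][C:6](C)=[O:9])[CH2:7][N+](=O)[O-]>>C[C:6]([OH:9])=[O:8].CC(C)(C)/[CH:1]=[CH:7]/[N+](=O)[O-]`

`C[C:6](=[O:9])[O:8][C@H:1](C(F)(F)F)[CH2:7][N+](=O)[O-]>>C[C:6]([OH:9])=[O:8].O=[N+]([O-])/[CH:7]=[CH:1]/C(F)(F)F`

The two reactions drawn here belong to one class: read from left to right, each is an ester pyrolysis (syn elimination of an acid from a carboxylic or carbonic ester).

The single change between the two structures stands on C1: the tert-butyl member carries a tert-butyl group there, the trifluoromethyl member a trifluoromethyl group. Each reactant is an acetate ester. C1 holds a hydrogen, the varied group and the ester oxygen O8, and it is bonded to C7, a carbon with two hydrogens and a nitro group. O8 is joined to the acetyl carbon C6, which bears the carbonyl oxygen O9. One of the hydrogens on C7 is named H7. In both members the H7-O9 bond forms, while the H7-C7 bond and the C1-O8 bond break. The atoms C1, O8, C6, O9, H7 and C7 form a ring of six atoms at the transition state. C7-C1 rises to a double bond, O8-C6 rises to a double bond, and C6-O9 drops to a single bond. The varied group thus sits directly on a reacting atom. The products are acetic acid, with the former H7 on O9, and a nitroalkene whose double bond joins C1 to C7, drawn with the varied group and the nitro group trans.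

Both members' barriers are counted from the reactant at its lowest located minimum; two barriers that lie 1.0 kcal/mol or less apart count as too close to call; the level B3LYP-D3(BJ)/def2-SVP and the gas phase apply to every barrier here; both kinds of energy rest on the geometries computed at B3LYP-D3(BJ)/def2-SVP, and the harmonic frequencies are computed there too; 298.15 K and 1 atm, ideal gas, are the conditions of the free energies. The tert-butyl member's barrier stands at 36.7 kcal/mol and the trifluoromethyl member's at 40.1 kcal/mol in electronic energy: the two lie 3.4 kcal/mol apart, and the tert-butyl member has the lower barrier. The barriers in free energy are 34.0 kcal/mol for the tert-butyl member and 38.0 kcal/mol for the trifluoromethyl member: the tert-butyl member has the lower barrier, by 4.0 kcal/mol. With the change of the kind of energy the tert-butyl member's barrier moves by -2.7 kcal/mol and the trifluoromethyl member's by -2.1 kcal/mol; the trifluoromethyl member's barrier less the tert-butyl member's makes a gap of +3.4 kcal/mol before the change and of +4.0 kcal/mol after, a move of 0.6 kcal/mol. Among 204 counted pairs that 220 reactions of the class form, the median size of a barrier's move is 4.7 kcal/mol, that of a gap's move 0.5 kcal/mol; 1.2 kcal/mol or less is the move of eight gaps in ten; of the 146 pairs whose gap is called in electronic energy, the order in free energy is the same in 135, the reverse in none and too close to call in 11; this pair is among those counted. Turning to a further pair of the class, the gap in electronic energy carries over to free energy as it is, within 1.2 kcal/mol in eight cases of ten; against a gap's 0.5 kcal/mol, a barrier's own median move is 4.7 kcal/mol: twice as much or more; these numbers leave aside how near the harmonic treatment comes to the truth. This pair's gap moves by 0.6 kcal/mol, within the allowance of 1.2 kcal/mol; the tert-butyl member has the lower barrier in electronic energy and in free energy alike: the order holds.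

How often such an estimate holds was counted on some computed cases of the class; for further cases it may hold less often.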